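The bonds at stake in `Fc1c(F)c(F)c(-[c:2]2nc[cH:7][n:1][n:6]2)c(F)c1F.C1CC1[C:5]#[CH:9]>>Fc1c(F)c(F)c(-[c:2]2nc[cH:7][cH:9][c:5]2C2CC2)c(F)c1F.[N:1]#[N:6]` are C2-C5 and C7-C9, which form, and C2-N6 and N1-C7, which break. The step drawn here, read from left to right, is a Diels-Alder reaction of a triazine or pyridazine with an alkyne in which dinitrogen leaves in the same kinetic step. From the saddle point the path followed at this level leads down to the aromatic ring and dinitrogen and passes the bicyclic adduct's geometry without stopping at a minimum. Partner A is `Fc1c(F)c(F)c(-[c:2]2nc[cH:7][n:1][n:6]2)c(F)c1F`, which bears N1, C2, N6 and C7, and partner B is `[CH:9]#[C:5]C1CC1`, which bears C5 and C9.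

The drawn ring of partner A is six-membered. In it, C2 and C7 stand across from each other, and each has one nitrogen neighbour that is to leave: N6 beside C2, N1 beside C7. C2 carries the pentafluorophenyl ring and C7 a hydrogen. In partner B, C5 carries the cyclopropyl group and C9 is the terminal carbon with its hydrogen. The ring of the product is six-membered as well. C5 and C9 take the places of N6 and N1, and the pentafluorophenyl ring and the cyclopropyl group end up on the neighbouring carbons C2 and C5.

The drawing leaves several matters open. Does C2-C5, between the two substituted carbons, keep pace with C7-C9? Do the two breaking bonds keep pace with the new ones? Which partner gives up electrons, and what does it cost to bend each into shape?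

Here, by bond order is meant the Wiberg bond order in the IAO basis, by charge the IAO charge, at B3LYP-D3(BJ)/def2-SVP. The optimised saddle point has lengths of 2.52 Å for C2-C5 and 1.94 Å for C7-C9 and 1.38 Å for C2-N6 and 1.39 Å for N1-C7 at the transition state. The ring of partner A starts from C2-N6 measuring 1.34 Å at the reactant end of the path and N1-C7 measuring 1.33 Å. How far has each bond come? C7-C9 has made 33% of its change in bond order at the transition state, and C2-C5 has made 15% of its change in bond order. Of the breaking bonds, N1-C7 has made 19% of its change in bond order, and C2-N6 has made 12% of its change in bond order. On average the four forming and breaking bonds stand at 20% of their change in bond order, and this is an early transition state. As for the sequence, along the path C7-C9 changes before C2-C5, and along the path N1-C7 and C2-N6 change together. In its overall form, the path runs in two stages through a single transition state, with no minimum between them.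

And the electrons? Partner B has given up 0.13 e of charge at the transition state, and partner A has taken up 0.13 e of charge at the transition state.

How high is the climb to this saddle point? The setting, unless another is named: electronic energy with zero-point energy, ωB97M-V/def2-TZVP//B3LYP-D3(BJ)/def2-SVP, the gas phase, with a barrier measured from the complex of the two partners. On that footing the calculation arrives at a 29.8 kcal/mol barrier at ωB97M-V/def2-TZVP//B3LYP-D3(BJ)/def2-SVP in the gas phase, in electronic energy with zero-point energy, above the complex of the two partners. The bending of the partners is a separate account. The 22.0 kcal/mol of electronic energy to distort partner A, the 13.1 kcal/mol of electronic energy to distort partner B and the electronic interaction energy of -18.4 kcal/mol between them add up to the barrier of 16.7 kcal/mol in electronic energy above the separated molecules at B3LYP-D3(BJ)/def2-SVP in the gas phase.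

Where does the step end? Dinitrogen has left and the new ring stands, with a reaction energy of -98.7 kcal/mol at ωB97M-V/def2-TZVP//B3LYP-D3(BJ)/def2-SVP in the gas phase, in electronic energy with zero-point energy, between the minima at the two ends of the path.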